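Let us put the reaction on the board and take our time with it: `CC(C)/[CH:8]=[N+:9](/C)[CH2-:2].FC(F)[C:1]#[CH:3]>>CC(C)[C@H:8]1[N:9](C)[CH2:2][C:1](C(F)F)=[CH:3]1`. We start with the atoms as drawn. C2 is a methylene end with a formal negative charge, and N9 carries a methyl group and the formal positive charge. C8 is double-bonded to N9 and carries an isopropyl group. The partner is the terminal alkyne `[CH:3]#[C:1]C(F)F`, with its difluoromethyl group on C1 and a hydrogen on C3. Two bonds form, C8-C3 and C2-C1, and a ring of five atoms closes.

Now we make one change. On C8 the isopropyl group gives way to a phenyl group, and the reactant becomes `[CH2-:2]/[N+:9](C)=[CH:8]\c1ccccc1`. The alkyne stays as it is. The group we have changed sits directly on C8, an atom that gains a bond.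

What would one expect from these structures alone? The forecaster pictured the C2-N9-C8 unit as a dipole. The forecaster reasoned that a phenyl group would conjugate with this dipole and make it less nucleophilic. It argued that this stabilization would be partly given up at C8 on the way to the transition state. The isopropyl group was thought to raise the highest occupied orbital of the dipole and make it more reactive toward the alkyne. The forecaster concluded that the lost benzylic conjugation would be the main source of a gap between the two members. The forecaster expected the isopropyl member to have the lower barrier, and it guessed a value for the gap.

The setting, unless another is named: electronic energy, ωB97M-V/def2-TZVP//B3LYP-D3(BJ)/def2-SVP, the gas phase, with a barrier measured from the separated molecules. On the ordering of the two members, the blind forecast that the isopropyl member would have the lower barrier holds: the barrier in electronic energy above the separated molecules at ωB97M-V/def2-TZVP//B3LYP-D3(BJ)/def2-SVP in the gas phase for the phenyl member, -3.2 kcal/mol, is higher than that for the isopropyl member, -4.8 kcal/mol. As for the size of the gap, the blind forecast of 2.0 kcal/mol for the gap by which the isopropyl member would lie below the other, both barriers taken in electronic energy above the separated molecules at ωB97M-V/def2-TZVP//B3LYP-D3(BJ)/def2-SVP in the gas phase, came out 0.4 kcal/mol too large, which counts as a hit. Side by side, the barrier in electronic energy above the separated molecules at ωB97M-V/def2-TZVP//B3LYP-D3(BJ)/def2-SVP in the gas phase of the isopropyl member lies 1.6 kcal/mol below that of the phenyl member. For comparison, the barrier in electronic energy above the separated molecules at B3LYP-D3(BJ)/def2-SVP in the gas phase for the phenyl member, -5.2 kcal/mol, is higher than that for the isopropyl member, -7.6 kcal/mol.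

Now we look at the two transition states. By bond order is meant the Wiberg bond order in the IAO basis, by charge the IAO charge, at B3LYP-D3(BJ)/def2-SVP. We start at the atom with the changed group, with C8-C3, and then cross the ring to C2-C1. The two members are about the same in the share of its change in bond order that C8-C3 has made, the charge on C8, the charge on C3 and the charge on C1, all at the transition state. Across the ring, C2-C1 has covered 13% of the way to its product bond order at the transition state of the isopropyl member, and C2-C1 has covered 18% of the way to its product bond order at the transition state of the phenyl member. Within the isopropyl member, C8-C3 and C2-C1 are about equally far along at the transition state of the isopropyl member. For the other member, C2-C1 and C8-C3 are about equally far along at the transition state of the phenyl member. On the position along the path, the transition state is early in both members. At the far side of the step, the reaction energy in electronic energy between the separate, relaxed molecules of the two sides at ωB97M-V/def2-TZVP//B3LYP-D3(BJ)/def2-SVP in the gas phase for the isopropyl member, -93.6 kcal/mol, is lower than that for the phenyl member, -91.7 kcal/mol.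

That leaves the methylene end of the reactant. The charge on C2 at the transition state of the isopropyl member, -0.34 e, is more negative than that at the transition state of the phenyl member, -0.28 e. Does the charge on C2 go along with the barrier in this pair?

In this pair the lower barrier in electronic energy above the separated molecules at ωB97M-V/def2-TZVP//B3LYP-D3(BJ)/def2-SVP in the gas phase goes with the more negative charge on C2 at the transition state.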